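Read the left side of `O=c1o[cH:4][cH:3][cH:5][cH:9]1.COC(=O)[C:7](OC(C)=O)=[CH2:1]>>COC(=O)[C@@:7]1(OC(C)=O)[C@H:9]2C(=O)O[C@H:4]([CH:3]=[CH:5]2)[CH2:1]1` for what sits at the atoms that will bond: in the pyrone ring, C9 stands next to the carbonyl carbon and C4 next to the ring oxygen, while in the alkene C7 carries both an acetoxy group and a methyl ester group and C1 is a methylene end.

The step drawn here, read from left to right, is a Diels-Alder reaction of a 2-pyrone with an alkene.

The pyrone is a six-membered ring of five carbons and one oxygen: the carbonyl carbon, the ring oxygen, then C4, C3, C5 and C9 in turn, with C9 bonded back to the carbonyl carbon. Each of those four ring carbons bears one hydrogen. As drawn, the ring holds two carbon-carbon double bonds, C3-C4 and C9-C5, joined through the single bond C5-C3. The alkene has one carbon-carbon double bond, C7-C1, and C7 bears no hydrogen.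

Two bonds form. C9-C7 joins the carbon next to the carbonyl to the carbon with the acetoxy and ester groups, and C4-C1 joins the carbon next to the ring oxygen to the methylene end. C3-C4 drops to a single bond, C9-C5 drops to a single bond, and C5-C3 rises to a double bond. C7-C1 drops to a single bond. The carbonyl carbon and the ring oxygen keep their bonds through the step, and both groups stay on C7.

The product holds a new six-membered carbon ring, spanned between C9 and C4 by the carbonyl carbon and the ring oxygen. C9 and C4 each still bear one hydrogen, C1 is now a ring methylene, and C7 bears the acetoxy and ester groups beside its two ring bonds.

B3LYP-D3(BJ)/def2-SVP, gas phase, for energies, geometries and harmonic frequencies alike; in this class two molecules meet at the saddle point, and both barriers count from the separated molecules. Added here is the change in zero-point energy, the energy that a molecule's vibrations keep even at absolute zero. A correction of +1.0 kcal/mol leads from 13.6 kcal/mol in electronic energy to 14.6 kcal/mol with zero-point energy. Over 34 counted reactions of the class: a median of +1.5 kcal/mol, +1.3 kcal/mol to +1.7 kcal/mol for four in five. A margin of 0.2 kcal/mol around the electronic barrier plus 1.5 kcal/mol took in at least four in five of these reactions: keep it for a further reaction. This reaction's own sum, 15.1 kcal/mol, misses the computed 14.6 kcal/mol by 0.5 kcal/mol: outside the margin.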